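`COc1ccc([C@H:1]2[N:6]=[C:7](OC)[CH2:8]2)cc1`

The reactant holds a ring of four atoms. C1 carries a para-methoxyphenyl group and one hydrogen, and C7 carries a methoxy group. N6 is joined to C1 by a single bond and to C7 by a double bond, while C8 is a methylene group that links C7 to C1. The step as drawn is `COc1ccc([C@H:1]2[N:6]=[C:7](OC)[CH2:8]2)cc1>>COc1ccc(/[CH:1]=[N:6]\[C:7](OC)=[CH2:8])cc1`. The step drawn here, read from left to right, is a four-electron ring opening of a 1-azetine. Reading the two sides against each other, C8-C1 breaks, C8-C7 rises to a double bond, N6-C1 rises to a double bond, and C7-N6 drops to a single bond. How high is the saddle point between the ring and the product? How does the figure for that one saddle point vary with the kind of energy quoted and with the starting point of the count? Where does the product end up?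

Barriers are counted from the reactant at its lowest located minimum; unless something else is named they are given in electronic energy, in the gas phase, at ωB97M-V/def2-TZVP//B3LYP-D3(BJ)/def2-SVP. On this basis, the step has a barrier in electronic energy above the reactant at its lowest located minimum at ωB97M-V/def2-TZVP//B3LYP-D3(BJ)/def2-SVP in the gas phase that comes to 42.1 kcal/mol. The first correction brings in the zero-point energy, and the calculation arrives at a barrier in electronic energy with zero-point energy above the reactant at its lowest located minimum at ωB97M-V/def2-TZVP//B3LYP-D3(BJ)/def2-SVP in the gas phase that comes to 40.1 kcal/mol. Enthalpy is the next kind of energy, and here the step shows a barrier in enthalpy above the reactant at its lowest located minimum at ωB97M-V/def2-TZVP//B3LYP-D3(BJ)/def2-SVP in the gas phase that comes to 40.0 kcal/mol. Free energy comes next, with a barrier in free energy (harmonic, 1 atm) above the reactant at its lowest located minimum at ωB97M-V/def2-TZVP//B3LYP-D3(BJ)/def2-SVP in the gas phase that comes to 40.5 kcal/mol. Another treatment of the low modes yields a barrier in free energy (low modes after Grimme, 1 atm) above the reactant at its lowest located minimum at ωB97M-V/def2-TZVP//B3LYP-D3(BJ)/def2-SVP in the gas phase that comes to 40.2 kcal/mol. The standard state of a dissolved species is the fixed concentration at which its free energy is quoted. On that footing, the harmonic treatment comes to a barrier in free energy (harmonic, 1 M) above the reactant at its lowest located minimum at ωB97M-V/def2-TZVP//B3LYP-D3(BJ)/def2-SVP in the gas phase that comes to 40.5 kcal/mol. The Grimme treatment then stands at a barrier in free energy (low modes after Grimme, 1 M) above the reactant at its lowest located minimum at ωB97M-V/def2-TZVP//B3LYP-D3(BJ)/def2-SVP in the gas phase that comes to 40.2 kcal/mol.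

All the barriers so far start from the reactant at its lowest located minimum. The path itself begins at a minimum of its own, which offers a second starting point. Counted from there, the step has a barrier in electronic energy above the minimum at the reactant end of the path at ωB97M-V/def2-TZVP//B3LYP-D3(BJ)/def2-SVP in the gas phase that comes to 41.9 kcal/mol.

The step has a reaction energy in electronic energy between the minima at the two ends of the path at B3LYP-D3(BJ)/def2-SVP in the gas phase that comes to 2.9 kcal/mol. It also has a reaction energy in electronic energy between the minima at the two ends of the path at ωB97M-V/def2-TZVP//B3LYP-D3(BJ)/def2-SVP in the gas phase that comes to 8.7 kcal/mol.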